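Notes to self, reading the groups at the reacting atoms off `N#C[C:8]1=[CH:6][CH:5]=[CH:9]C1.N#C[C:1]#[C:2]C#N>>N#C[C@@:8]12C[C@@H:9]([CH:5]=[CH:6]1)[C:2](C#N)=[C:1]2C#N`. C8 carries a cyano group and C9 a hydrogen, and the ring's methylene carbon is bonded to both of them. C1 and C2 each carry a cyano group. The step drawn here, read from left to right, is a Diels-Alder reaction with an alkyne as the dienophile. The left side holds two molecules. One is a cyclopentadiene with a single cyano group: a five-membered carbon ring with its double bonds at C8-C6 and C5-C9, and C6-C5 as the single bond between them. The other is dicyanoacetylene, with the triple bond between C1 and C2. The right side is one bicyclic molecule with two ring double bonds and three cyano groups. Two bonds form, C8-C1 and C9-C2. C8-C6 drops to a single bond, and C5-C9 drops to a single bond. C6-C5 rises to a double bond. C1-C2, triple in the alkyne, is a double bond in the product. Nothing leaves, and no pair of bonded atoms comes apart. C8 and C9 are now the two bridgeheads, linked three ways: through the methylene carbon, through C6 and C5, and through C1 and C2. C8 has four carbon neighbours, and C9 has three plus its hydrogen. Both are drawn as stereocentres. The energies are electronic, in the gas phase; each reaction energy is taken between the separate, relaxed molecules of the two sides; the geometries come from B3LYP-D3(BJ)/def2-SVP and stay the same at both levels. This step's reaction energy is -21.1 kcal/mol at B3LYP/def2-SVP and -30.2 kcal/mol at B3LYP-D3(BJ)/def2-SVP, a shift of -9.1 kcal/mol. In this class, with 121 steps counted, the median shift is -8.6 kcal/mol, with eight of ten between -10.8 kcal/mol and -6.9 kcal/mol; this step is among those counted and lies inside that span. Given a further step of the class, take 8.6 kcal/mol off the value at B3LYP/def2-SVP, and the result estimates its reaction energy at B3LYP-D3(BJ)/def2-SVP, allowing 2.2 kcal/mol, that span's farthest reach from its median; that margin is on the change of level alone. For this step the rule yields -21.1 kcal/mol less 8.6 kcal/mol, that is -29.7 kcal/mol, against -30.2 kcal/mol at B3LYP-D3(BJ)/def2-SVP, 0.5 kcal/mol away, inside the margin.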